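`O=C1CC[N+:5](=[CH2:2])[N-:1]1.C1CC1[CH:8]=[CH2:3]>>O=C1CC[N:5]2[CH2:2][CH2:3][C@H:8](C3CC3)[N:1]12`

`O=C1CC[N+:5](=[CH2:2])[N-:1]1.CO[CH:8]=[CH2:3]>>CO[C@H:8]1[N:1]2C(=O)CC[N:5]2[CH2:2][CH2:3]1`

The pair shown is made of two reactions of a single class: each time, from left to right as drawn, a 1,3-dipolar cycloaddition of an azomethine imine to an alkene.

The cyclopropyl member and the methoxy member start from one and the same dipole, `[CH2:2]=[N+:5]1CCC(=O)[N-:1]1`: a five-membered ring with a carbonyl group, in which N1, formally negative, stands beside the carbonyl carbon and N5, formally positive, carries the methylene end C2 on a double bond. Beside it on the left-hand side stands a terminal alkene, with C3 as its methylene end and C8 as the carbon that bears the group: `[CH2:3]=[CH:8]C1CC1` in the cyclopropyl member, `[CH2:3]=[CH:8]OC` in the methoxy member. The right-hand side of each reaction is a single molecule, `O=C1CC[N:5]2[CH2:2][CH2:3][C@H:8](C3CC3)[N:1]12` and `CO[C@@H:8]1[CH2:3][CH2:2][N:5]2CCC(=O)[N:1]12` respectively, with two five-membered rings sharing a nitrogen-nitrogen bond. It has two bonds that the left-hand side lacks, C2-C3 and N1-C8. C2-N5 drops to a single bond, C3-C8 drops to a single bond, and the formal charges on N1 and N5 are gone. The one group that is changed is a cyclopropyl group, joined through a ring carbon, in the cyclopropyl member and a methoxy group, joined through its oxygen, in the methoxy member. On each side it sits directly on C8, an atom whose bonds change: an alkene carbon on the left, a ring carbon bound to N1 on the right.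

Either member's reaction energy is a difference between the separate, relaxed molecules of the two sides: right-hand side less left-hand side; which member has the lower, that is the more negative, reaction energy is said only for differences above 1.0 kcal/mol; the four reaction energies are computed at B3LYP-D3(BJ)/def2-SVP for the gas phase; the same structures, optimised at B3LYP-D3(BJ)/def2-SVP, are used for both kinds of energy, and the harmonic frequencies come from that level; in the zero-point-corrected energy each molecule's electronic energy is raised by the zero-point energy of its harmonic vibrations.

In electronic energy, -45.5 kcal/mol is computed as the reaction energy of the cyclopropyl member, -43.3 kcal/mol as that of the methoxy member; the difference comes to 2.2 kcal/mol, and the lower value belongs to the cyclopropyl member.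

Taken in the zero-point-corrected energy, the reaction energy is -40.5 kcal/mol in the cyclopropyl member's case and -38.7 kcal/mol in the methoxy member's: a difference of 1.8 kcal/mol, and the cyclopropyl member lies lower.

Subtracting the cyclopropyl member's reaction energy from the methoxy member's gives the energy of a formal exchange: the methoxy member's reaction forwards, the cyclopropyl member's backwards.

From electronic energy to the zero-point-corrected energy, +5.0 kcal/mol is the shift of the cyclopropyl member's reaction energy and +4.6 kcal/mol that of the methoxy member's; that takes the difference from +2.2 kcal/mol to +1.8 kcal/mol: a change of 0.4 kcal/mol.

For 288 counted pairs from 303 reactions of the class, this change of the kind of energy shifts a reaction energy by 4.9 kcal/mol and the difference within a pair by 0.2 kcal/mol, median sizes; in eight pairs out of ten the difference changes by at most 0.5 kcal/mol; ranking is possible in electronic energy for 200 pairs: in the zero-point-corrected energy the ranking comes out the same in 184, opposite in none, too close to call in 16; this pair was itself counted for the class.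

If a pair is a new one of this class, the difference in the zero-point-corrected energy can be put equal to the one in electronic energy, a rule that is off by 0.5 kcal/mol or less eight times out of ten; the ranking is kept in 184 of 200 ranked pairs; single reaction energies are shifted at least twice as much, 4.9 kcal/mol against 0.2 kcal/mol in the median; agreement between the two settings is counted; the accuracy of the harmonic treatment is a separate matter.

This pair: a change of 0.4 kcal/mol in the difference, within the 0.5 kcal/mol that covers eight pairs in ten; the ranking is the same both times: the cyclopropyl member lies lower in electronic energy and in the zero-point-corrected energy.

How often such an estimate holds was counted on some computed cases of the class; for further cases it may hold less often.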